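`CC(C)/[CH:6]=[S+:7]/[O-:2].CC(C)(C)[C:4]#[CH:9]>>CC(C)[C@H:6]1[S:7][O:2][CH:9]=[C:4]1C(C)(C)C`

`CC(C)/[CH:6]=[S+:7]/[O-:2].Clc1ccc([C:4]#[CH:9])cc1>>CC(C)[C@@H:6]1[S:7][O:2][CH:9]=[C:4]1c1ccc(Cl)cc1`

As drawn, from left to right, either reaction is a 1,3-dipolar cycloaddition of a sulfine (a thiocarbonyl oxide) to an alkyne.

In the tert-butyl member and the 4-chlorophenyl member alike, the sulfine is the same molecule and the alkyne is terminal. In the sulfine, C6 carries one hydrogen and an isopropyl group and is double-bonded to S7; S7 bears a formal positive charge and is bonded to O2, which bears a formal negative charge. C6, S7 and O2 make up the three-atom unit that adds across the alkyne. In the alkyne, C4 and C9 are joined by a triple bond, and C9 carries a hydrogen. Two bonds form in both reactions: C6-C4 and O2-C9. C6-S7 drops to a single bond, and C4-C9 is drawn as a double bond in the products. The formal charges on S7 and O2 are absent from the drawn products. The one group that is changed stands directly on C4, an atom that receives a new bond: a tert-butyl group in the tert-butyl member, attached through its quaternary carbon, and a 4-chlorophenyl group in the 4-chlorophenyl member, attached through a ring carbon, with the chlorine at the opposite ring position. Each product is a five-membered ring running from C6 through S7, O2, C9 and C4 back to C6. In this ring, C6 keeps its hydrogen and isopropyl group, and C9 keeps its hydrogen.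

The kind of energy and the level stay the same throughout: electronic energy, at B3LYP-D3(BJ)/def2-SVP; both media are asked on one set of geometries, optimised in the gas phase; the two barriers have one kind of zero: the separated molecules; two barriers that lie 1.0 kcal/mol or less apart count as too close to call.

In the gas phase, the tert-butyl member has a barrier of 14.9 kcal/mol and the 4-chlorophenyl member one of 9.8 kcal/mol, a gap of 5.1 kcal/mol with the 4-chlorophenyl member as the lower.

The barriers in a conductor-like polarizable continuum model of toluene are 16.6 kcal/mol for the tert-butyl member and 11.7 kcal/mol for the 4-chlorophenyl member: the 4-chlorophenyl member has the lower one, by 4.9 kcal/mol.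

The tert-butyl member's barrier moves by +1.7 kcal/mol from the gas phase to the conductor-like model of toluene, the 4-chlorophenyl member's by +1.9 kcal/mol; the 4-chlorophenyl member's barrier less the tert-butyl member's makes a gap of -5.1 kcal/mol before the change and of -4.9 kcal/mol after, a move of 0.2 kcal/mol.

Across 562 counted pairs of 457 reactions in this class, barriers move by 1.6 kcal/mol in the median, gaps by 0.2 kcal/mol, each taken without its sign; in eight of ten pairs the gap moves by 0.5 kcal/mol at most; of the 276 pairs whose gap is called in the gas phase, the order is kept in the conductor-like model of toluene by 243, turned round by none and too close to call for 33; the count holds this pair too.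

For a further pair of this class, the gap in the gas phase carries over to the conductor-like model of toluene as it is, within 0.5 kcal/mol in eight cases of ten; against a gap's 0.2 kcal/mol, a barrier's own median move is 1.6 kcal/mol: twice as much or more; these numbers are on the change of medium alone, not on how true the continuum model is.

For this pair the gap's move is 0.2 kcal/mol: within the 0.5 kcal/mol of eight in ten; the pair's order holds: the 4-chlorophenyl member has the lower barrier in the gas phase and in the conductor-like model of toluene.

How often such an estimate holds was counted on some computed cases of the class; for further cases it may hold less often.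

The def2-SVP basis is too small for the bonds of oxidised sulfur. Outside that comparison, on the same geometries, the more reliable ωB97M-V/def2-TZVP gives gas-phase barriers of 25.9 kcal/mol for the tert-butyl member and 21.2 kcal/mol for the 4-chlorophenyl member.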